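Question: for the step `N#CC[N:1]=[N+:8]=[N-:9].C/[CH:5]=[CH:6]/C=O>>C[C@H:5]1[N:1](CC#N)[N:8]=[N:9][C@@H:6]1C=O`, which bonds change, and how high is the barrier?

The ring of atoms in which the bonds change has five members at the saddle point: N1, N8 and N9 from the azide `N#CC[N:1]=[N+:8]=[N-:9]`, and C5 and C6 from the partner `C/[CH:5]=[CH:6]/C=O`. Take the partners in turn. The azide is a chain of three nitrogens: N1 carries the cyanomethyl group, N8 is drawn with a positive formal charge and N9 with a negative one, and N1-N8 and N8-N9 are both drawn as double bonds. The other partner has one carbon-carbon double bond, C5-C6, drawn trans; C5 carries the methyl group and C6 carries the aldehyde group.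

The two ends of the nitrogen chain, N1 and N9, are the atoms that meet the carbons, and the product `C[C@@H:5]1[C@@H:6](C=O)[N:9]=[N:8][N:1]1CC#N` shows the pairing: N1 is bonded to C5, the carbon with the methyl group, and N9 is bonded to C6, the carbon with the aldehyde group. Two bonds form, N1-C5 and N9-C6. N1-N8 drops to a single bond, and C5-C6 drops to a single bond. N8-N9 is drawn double on both sides of the arrow. The product as drawn bears no formal charges. In it, N1 has three single bonds, to its methylene carbon, to C5 and to N8. C5 and C6 each have four single bonds, and the product is drawn with a defined configuration at both carbons. The cyano group and the carbon-oxygen double bond of the aldehyde group stand as drawn on both sides. The product holds every atom of both partners, so the step is a pure addition. What remains is the height of the barrier.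

No structure was relaxed in a solvent: each number there rests on single points at the gas-phase geometries and is set against the gas phase; energies are electronic, at B3LYP-D3(BJ)/def2-SVP, the barrier counted from the complex of the two partners; 0.5 kcal/mol or less counts as about the same. For this step the calculation gives a barrier of 19.1 kcal/mol in the gas phase. For acetonitrile, the conductor-like model lowers the barrier by 1.1 kcal/mol; SMD lowers it by 1.7 kcal/mol. For toluene, the conductor-like model lowers the barrier by 0.5 kcal/mol; SMD lowers it by 1.1 kcal/mol: the first counts as about the same as in the gas phase. Acetonitrile leaves the barrier 0.6 kcal/mol below where toluene leaves it, both in the conductor-like model. By charge is meant the IAO charge. The labelled atoms are N1, N8 and N9 of the azide chain and C5 and C6 of the carbon-carbon double bond; at them N1-C5 and N9-C6 form, while N1-N8 and C5-C6 drop to single bonds. Signs aside, the labelled atoms bear 0.29 e less charge at the transition state than at the reactant end of the path. Of every 100 steps computed alike whose labelled atoms bear over 0.10 e less charge, signs aside, at the transition state, acetonitrile in the conductor-like model lowers the barrier in 31, leaves it about the same in 36 and raises it in 33: this step is one of the 31 with the lower barrier; in SMD acetonitrile lowers this step's barrier.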